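Student: In `C[C:4](C)=[S+:9][O-:3].N#Cc1cccc([C:1]#[CH:8])c1>>C[C:4]1(C)[S:9][O:3][C:1](c2cccc(C#N)c2)=[CH:8]1`, which bonds have to be made and which broken, and between which atoms?

Tutor: Two bonds have to be made, C4-C8 and O3-C1. The step drawn here, read from left to right, is a 1,3-dipolar cycloaddition of a sulfine (a thiocarbonyl oxide) to an alkyne. Start with the sulfine on the left. Its carbon C4 carries two methyl groups and stands in a double bond to S9. S9 bears a formal positive charge and is joined to O3, which bears a formal negative charge. The partner is a terminal alkyne: C8 carries the hydrogen, and C1 is bonded to a benzene ring. That ring has a cyano group in the meta position relative to the alkyne. The new bond C4-C8 joins the sulfine carbon with its two methyl groups to the hydrogen-bearing end of the alkyne. The new bond O3-C1 joins the sulfine oxygen to the alkyne end that carries the benzene ring. On the product side, C4-S9 drops to a single bond, and S9 and O3 carry no formal charge. The triple bond C8-C1 of the alkyne appears there as a double bond. As for the second half of the question, none of the bonds drawn between these atoms breaks, and the two molecules have become one. The product is a five-membered ring of C4, S9, O3, C1 and C8, in that order around the ring.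

The comparison is of electronic energies in the gas phase; reaction energies are differences between the separate, relaxed molecules of the two sides; one set of geometries, optimised at B3LYP-D3(BJ)/def2-SVP, serves both levels. For this step the calculation gives a reaction energy of -60.4 kcal/mol at B3LYP-D3(BJ)/def2-SVP and of -49.1 kcal/mol at ωB97M-V/def2-TZVP, a shift of +11.3 kcal/mol. Among the 679 steps counted for this class, the median shift is +11.6 kcal/mol, with eight of ten between +9.0 kcal/mol and +13.7 kcal/mol; among those counted, this step lies inside that span. As to a further step of the class, the estimate of the reaction energy at ωB97M-V/def2-TZVP is the value at B3LYP-D3(BJ)/def2-SVP plus 11.6 kcal/mol, usually to within 2.6 kcal/mol, that span's farthest reach from its median; such a margin covers the move from one level to the other and says nothing of the error left at the second. Applied to this step, the rule turns -60.4 kcal/mol into -48.8 kcal/mol (plus 11.6 kcal/mol), where ωB97M-V/def2-TZVP gives -49.1 kcal/mol, 0.3 kcal/mol away, inside the margin.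

How often such an estimate holds was counted on some computed cases of the class; for further cases it may hold less often.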